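`C/[N:3]=[N+:1](\C)[N-:8]c1ccc(F)cc1.Cl[C:5]#[CH:6]>>C[N:3]1[N:1](C)[N:8](c2ccc(F)cc2)[CH:6]=[C:5]1Cl`

`C/[N:3]=[N+:1](\C)[N-:8]c1ccccc1.Cl[C:5]#[CH:6]>>C[N:3]1[N:1](C)[N:8](c2ccccc2)[CH:6]=[C:5]1Cl`

Taken from left to right as drawn, the one reaction is a 1,3-dipolar cycloaddition of an azimine to an alkyne and so is the other.

Both reactions share one alkyne and one chain of three nitrogen atoms. In the 4-fluorophenyl member and the phenyl member alike, the left-hand side consists of two separate molecules. One is the azimine, in which N3 is double-bonded to N1 and N1 is single-bonded to N8; N1 carries a formal positive charge and N8 a formal negative charge, and N3 and N1 each bear a methyl group. The other is the alkyne, with C5 triple-bonded to C6, chlorine on C5 and hydrogen on C6. The right-hand side is one neutral molecule with a five-membered ring of N3, N1, N8, C6 and C5. Two bonds form: N3-C5 and N8-C6. N3-N1 drops to a single bond, and C5-C6, triple on the left-hand side, is double on the right-hand side. The formal charges on N1 and N8 are gone. No pair of bonded atoms is separated. The one changed group is the aryl group on N8, an atom that gains a bond: 4-fluorophenyl in the one member, phenyl in the other, on both sides of each reaction. The fluorine stands on the ring carbon opposite the one bonded to N8, so it sits neither on an atom whose bonds change nor next to one.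

The same structures, those optimised in the gas phase, are used in both media; only the medium changes; the reaction energies stay electronic and at B3LYP-D3(BJ)/def2-SVP; two reaction energies within 1.0 kcal/mol of each other are too close to call; otherwise the more negative one is named as the lower; either member's reaction energy is a difference between the separate, relaxed molecules of the two sides: right-hand side less left-hand side.

In the gas phase, -60.3 kcal/mol is computed as the reaction energy of the 4-fluorophenyl member, -61.5 kcal/mol as that of the phenyl member; the phenyl member's reaction energy is the lower of the two, by 1.2 kcal/mol.

In a conductor-like polarizable continuum model of toluene the reaction energy of the 4-fluorophenyl member is -58.2 kcal/mol and that of the phenyl member -59.2 kcal/mol; with a difference of 1.0 kcal/mol no lower member is named.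

The phenyl member's reaction energy less the 4-fluorophenyl member's equals the energy of an exchange on paper, in which the phenyl member's reaction runs forwards and the 4-fluorophenyl member's backwards.

The step from the gas phase to the conductor-like model of toluene changes the reaction energy of the 4-fluorophenyl member by +2.1 kcal/mol and that of the phenyl member by +2.3 kcal/mol: the difference goes from -1.2 kcal/mol to -1.0 kcal/mol, a change of 0.2 kcal/mol.

In this class, where 570 pairs of 377 reactions are counted, by size, reaction energies shift by 3.7 kcal/mol in the median and differences change by 0.8 kcal/mol; eight in ten differences change by no more than 1.7 kcal/mol; 447 pairs can be ranked in the gas phase, and in the conductor-like model of toluene the ranking is unchanged in 423, reversed in none and lost, as too close, in 24; that count includes this pair.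

On a further pair from this class, the difference in the gas phase serves as the estimate in the conductor-like model of toluene, to within 1.7 kcal/mol eight times out of ten; in 423 of the 447 ranked pairs the lower member stays the same; the 0.8 kcal/mol of a difference compares with 3.7 kcal/mol for a reaction energy on its own: at least double; whether the continuum model is right in itself, these counts do not say.

For this pair the rule is off by 0.2 kcal/mol, a miss within the 1.7 kcal/mol that covers eight pairs in ten; and a ranking is possible in the gas phase (the phenyl member lower) but not in the conductor-like model of toluene.

How often such an estimate holds was counted on some computed cases of the class; for further cases it may hold less often.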